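Which bonds have to be broken and made in `O=[C:5]1[CH:4]=[C:1](C(F)(F)F)[C@H:6]1c1ccco1>>O=[C:5]=[CH:4]/[C:1](C(F)(F)F)=[CH:6]/c1ccco1`, and what stands on each side?

Start with C5-C6: it is the one bond that has to break, and no two atoms that stand apart in the reactant end up bonded to each other. The step drawn here, read from left to right, is an electrocyclic ring opening of a cyclobutenone to a vinylketene.

The reactant on the left is built on a four-membered ring of C5, C4, C1 and C6. C5 is the ring's carbonyl carbon, with its oxygen doubly bonded to it. C4 carries one hydrogen and is doubly bonded to C1, which carries the trifluoromethyl group. C6 is drawn as a stereocentre; it carries one hydrogen and a furan ring, attached through the furan carbon next to the furan oxygen. The product on the right is an open chain, with the four-membered ring gone. Its end is a ketene unit, in which C5 has two double bonds, one to its oxygen and one to C4. C5-C4 rises to a double bond. C4-C1 drops to a single bond. C1-C6 rises to a double bond, which makes C6 an alkene carbon.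

The energies are electronic, in the gas phase; one set of geometries, optimised at B3LYP-D3(BJ)/def2-SVP, serves both levels; by reaction energy is meant the difference between the minima at the two ends of the path. At B3LYP-D3(BJ)/def2-SVP this step's reaction energy is -7.4 kcal/mol; at B3LYP-D3(BJ)/def2-TZVP it is -9.0 kcal/mol: a shift of -1.6 kcal/mol. Among the 127 steps counted for this class, shifts run from -2.2 kcal/mol to -1.0 kcal/mol in eight cases of ten, with a median of -1.7 kcal/mol; this step, one of those counted, lies inside that span. For a further step of this class, the estimate of the reaction energy at B3LYP-D3(BJ)/def2-TZVP is the value at B3LYP-D3(BJ)/def2-SVP less 1.7 kcal/mol, with a margin of 0.7 kcal/mol, that span's farthest reach from its median; the margin tells how well the one level can stand in for the other in this class, not how accurate either is. Worked on this step, -7.4 kcal/mol less 1.7 kcal/mol makes -9.1 kcal/mol, against -9.0 kcal/mol at B3LYP-D3(BJ)/def2-TZVP; 0.1 kcal/mol apart, inside the margin.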